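`C[C:4](=O)[CH2:3]O[C:7](=O)[OH:2]`

The bonds that change here lie on four atoms, C3, C4, O2 and C7, and at the saddle point these reacting atoms form a ring of four. The starting material is `C[C:4](=O)[CH2:3]O[C:7](=O)[OH:2]`. It has an acetyl group on the methylene carbon C3, and C3 is tied through an oxygen to the carbonic acid carbon C7, which carries the hydroxyl oxygen O2. The products are `O=[C:7]1O[CH2:3]1` and `C[C:4](=O)[OH:2]`. Reading one drawing against the other gives the swap. C3-C4 breaks and C7-O2 breaks. C3-C7 forms and C4-O2 forms. The hydroxyl group ends up on the acetyl carbon, which gives acetic acid, and C3 ends up joined to C7, so a small lactone ring closes from C3, C7 and the oxygen that already linked them.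

For a chemist reading this step, two things are open. How high is the barrier for such a four-atom exchange? And how does the number differ when the same saddle point and the same minima on both sides are evaluated at another level?

A word on conventions comes in here: what follows is electronic energy at B3LYP-D3(BJ)/def2-SVP in the gas phase wherever nothing else is named, with each barrier counted from the minimum at the reactant end of the path. With the geometry's own level the step shows a 95.9 kcal/mol barrier in electronic energy above the minimum at the reactant end of the path at B3LYP-D3(BJ)/def2-SVP in the gas phase. The energy change across the step is a 32.4 kcal/mol reaction energy in electronic energy between the minima at the two ends of the path at B3LYP-D3(BJ)/def2-SVP in the gas phase.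

The nearest relative by name is the same method with its dispersion term left off, and there the calculation finds a 96.7 kcal/mol barrier in electronic energy above the minimum at the reactant end of the path at B3LYP/def2-SVP//B3LYP-D3(BJ)/def2-SVP in the gas phase. For that term, at B3LYP-D3(BJ)/def2-SVP, in electronic energy, the D3(BJ) dispersion term moves the barrier, counted from the minimum at the reactant end of the path, by 0.8 kcal/mol, which counts as about the same. The reaction energy here is a 31.6 kcal/mol reaction energy in electronic energy between the minima at the two ends of the path at B3LYP/def2-SVP//B3LYP-D3(BJ)/def2-SVP in the gas phase.

Next in line is a single point that yields a 97.1 kcal/mol barrier in electronic energy above the minimum at the reactant end of the path at M06-2X/def2-TZVP//B3LYP-D3(BJ)/def2-SVP in the gas phase. Against the starting value, going from B3LYP-D3(BJ)/def2-SVP to M06-2X/def2-TZVP//B3LYP-D3(BJ)/def2-SVP, in electronic energy in the gas phase, raises the barrier, counted from the minimum at the reactant end of the path, by 1.2 kcal/mol. Alongside it stands a 31.0 kcal/mol reaction energy in electronic energy between the minima at the two ends of the path at M06-2X/def2-TZVP//B3LYP-D3(BJ)/def2-SVP in the gas phase.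

What does the remaining level give? Its single points return a 96.5 kcal/mol barrier in electronic energy above the minimum at the reactant end of the path at ωB97M-V/def2-TZVP//B3LYP-D3(BJ)/def2-SVP in the gas phase, with a 30.5 kcal/mol reaction energy in electronic energy between the minima at the two ends of the path at ωB97M-V/def2-TZVP//B3LYP-D3(BJ)/def2-SVP in the gas phase. As for the shift, going from B3LYP-D3(BJ)/def2-SVP to ωB97M-V/def2-TZVP//B3LYP-D3(BJ)/def2-SVP, in electronic energy in the gas phase, moves the barrier, counted from the minimum at the reactant end of the path, by 0.6 kcal/mol, which counts as about the same.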